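The forecaster could see the structures and the bonds that change, and could see no number of the calculation.

The reaction as drawn is `O(c1cc2c(ncnc2cc1OC)Nc1n[nH][c:2]([O-:1])c1)C.c1cc(ccc1[CH2:6][Br:9])F>>c1c(ccc([CH2:6][O:1][c:2]2[nH]nc(Nc3c4cc(c(cc4ncn3)OC)OC)c2)c1)F.[Br-:9]`. The drawing shows a substitution of halide by an aryloxide. In the drawing O1 carries the negative charge and is bonded to the ring carbon C2, while C6 is bonded to the fluorinated benzene ring and to Br9. O1-C6 forms and C6-Br9 breaks. The anionic reactant is called the substrate below, and its partner the fluorobenzyl bromide.

How high should the barrier be? The forecaster reasoned that the charge on O1 was shared with the ring, and that this would weaken O1 as a nucleophile and raise the barrier. It reasoned that the neighbouring ring nitrogen-hydrogen group might add a little more to the barrier. The forecaster argued that the benzylic carbon would be a good electrophile, and that bromide would be an excellent leaving group.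

What should the transition state look like, and how long should the two changing bonds be there? The forecaster pictured a somewhat early transition state at the benzylic carbon. It expected C6-Br9 to be stretched beyond its length in the reactant. It expected O1-C6 to stay clearly longer than the ether bond of the product.

Now to the calculation. The origin of the energies and structures is OrbMol v2, a neural network potential. Energies are gas-phase free energy (298 K, 1 atm, low modes after Grimme), counted from the complex of both partners, unless noted. The step has a 14.7 kcal/mol barrier. The blind guess of 12.0 kcal/mol for the barrier lay 2.7 kcal/mol too low. The path was traced from one starting conformer.

What does the transition state hold? GFN2-xTB supplied the Wiberg bond orders and the charges. The two drawn bonds stand at a bond order of 0.29 for O1-C6 at the saddle point and a bond order of 0.45 for C6-Br9. Beside them stands a bond order of 1.31 for C2-O1. Around C6 the calculation places an angle O1-C6-Br9 of 164° in the transition state.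

How is charge shared out between the partners? The substrate has given up charge at the transition state, and the fluorobenzyl bromide has taken up charge at the transition state.

What remains is the two lengths. The new ether bond shows an O1-C6 separation of 1.44 Å at the path's product end and O1-C6 at 2.04 Å at the saddle point. The guess of 2.03 Å for O1-C6 lay 0.01 Å too short. On the bond to bromide the calculation shows C6-Br9 of length 1.98 Å at the path's start and C6-Br9 at 2.50 Å in the transition state. The guess of 2.37 Å for C6-Br9 was 0.13 Å too short. The potential aims to copy ωB97M-V in def2-TZVPD.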